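Let us put the reaction on the board and read it from the left: `C/[C:1]([CH3:2])=[CH:3]/[N-:10][N+:9]#[C:6]c1ccco1>>C[C:1](=[CH2:2])/[CH:3]=[N:10]\[N:9]=[CH:6]\c1ccco1`.

Two bonds to H2 have to change: H2-C2 breaks and H2-C6 forms. H2 starts on C2, one of the two methyl carbons on C1, and it has to reach C6, the carbon that carries the furan ring.

As drawn, from left to right, this step is a [1,6] shift of hydrogen from a methyl group, cis to the dipole on the far carbon of the vinyl group, to the nitrile carbon of an N-vinyl nitrile imine, giving an azine. This shift is one of two rival steps of this nitrile imine, and this calculation does not show it to beat the other, ring closure to a 4H-pyrazole.

Now let us walk along the chain that joins those two carbons: C2, C1, C3, N10, N9, C6. On the left, C1 is double-bonded to C3, N10 carries the formal negative charge, N9 carries the formal positive charge, and N9 is triple-bonded to C6. On the right, both formal charges are gone. C2-C1 rises to a double bond, which leaves a methylene end at C2. C1-C3 drops to a single bond. C3-N10 rises to a double bond. N9-C6 is drawn double on the right, and C6 now carries the former H2 and the furan ring. The methyl group that stays on C1 and the furan ring are drawn alike on both sides.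

So the drawing tells us what has to happen to H2 and to the chain, and it tells us nothing about the energy of the trip. For that we turn to the calculation, and we fix two conventions on the board. For our walk, unless the sentence names something else, read every energy as electronic energy at B3LYP-D3(BJ)/def2-SVP in the gas phase and every barrier as measured from the minimum at the reactant end of the path. Likewise, by bond order is meant the Wiberg bond order in the IAO basis, by charge the IAO charge.

Our eyes go to H2 between C2 and C6: 1% into the stretch of the path in which the bonds change, the electronic energy at B3LYP-D3(BJ)/def2-SVP in the gas phase stands at 9.2 kcal/mol above the minimum at the reactant end of the path; H2-C6 is 2.01 Å long (bond order 0.05), H2-C2 is 1.11 Å long (0.90).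

Where does the transition state lie on the way? 53% of the stretch of the path in which the bonds change lies before the transition state.

How high does it stand? The calculation gives a 20.6 kcal/mol barrier at B3LYP-D3(BJ)/def2-SVP in the gas phase, in electronic energy, above the minimum at the reactant end of the path, with a 22.3 kcal/mol barrier at ωB97M-V/def2-TZVP//B3LYP-D3(BJ)/def2-SVP in the gas phase, in electronic energy, above the minimum at the reactant end of the path right beside it.

How far has the change in bond order come at that point? At the transition state the two forming and breaking bonds stand, on average, at 48% of their change in bond order; under 40% counts as early and over 60% as late, so it is central; the per cent of the stretch measures something else, the place on the way. The path has a single stage.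

Then we look again at H2 between C6 and C2: 93% into the stretch of the path in which the bonds change, the electronic energy at B3LYP-D3(BJ)/def2-SVP in the gas phase stands at 6.5 kcal/mol above the minimum at the reactant end of the path; H2-C6 is 1.10 Å long (bond order 0.86), H2-C2 is 1.97 Å long (0.05).

We note that the point at 93% of that stretch is not the path's end: its energy stands 30.1 kcal/mol above the minimum at the product end of the path. The step has a -23.6 kcal/mol reaction energy at B3LYP-D3(BJ)/def2-SVP in the gas phase, in electronic energy, between the minima at the two ends of the path.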